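In `C=CC[N:1]=[N+:4]=[N-:3].C[C:2]#[C:5]Br>>C=CC[n:1]1[n:4][n:3][c:5](Br)[c:2]1C` the bonds to be made are N1-C2 and N3-C5; no bond has to be broken outright, and the order of N4-N3 and of C2-C5 goes down while each of those atom pairs stays bonded. The step drawn here, read from left to right, is a 1,3-dipolar cycloaddition of an azide to an alkyne.

The azide `C=CC[N:1]=[N+:4]=[N-:3]` is allyl azide: a chain of three nitrogen atoms hangs on the methylene carbon of an allyl group. N1 is the nitrogen attached to that methylene carbon, N4 is the middle nitrogen and carries the formal positive charge, and N3 is the end nitrogen and carries the formal negative charge. The alkyne `C[C:2]#[C:5]Br` has a carbon-carbon triple bond between C2 and C5, and neither of these atoms bears hydrogen: C2 carries a methyl group and C5 carries a bromine atom. The pairing of the atoms is fixed by the drawing. N1, the allyl-bearing end of the azide, bonds to C2, the methyl-bearing alkyne carbon, and N3, the end with no substituent, bonds to C5, the bromine-bearing alkyne carbon. N4 gains no new bond to carbon. The carbon-carbon double bond of the allyl group is drawn the same on both sides of the arrow. The product `C=CC[n:1]1[n:4][n:3][c:5](Br)[c:2]1C` holds a new five-membered ring of three nitrogen and two carbon atoms, drawn with no formal charges, in which N1 bears the allyl group, C2 the methyl group and C5 the bromine atom.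

Counted from the separated molecules: electronic energies, gas phase, geometries from B3LYP-D3(BJ)/def2-SVP throughout. The barrier of this step: 23.3 kcal/mol at M06-2X/def2-TZVP; 20.6 kcal/mol at ωB97M-V/def2-TZVP; the move, -2.7 kcal/mol. Of its class 131 steps are computed alike: for them that move has a median of -2.7 kcal/mol, and eight of ten lie between -3.2 kcal/mol and -2.3 kcal/mol: this step lies inside that span. For a next step of this class computed alike: add the class's median to the barrier at M06-2X/def2-TZVP and allow for 0.5 kcal/mol: in eight of ten or more of these steps the sum lay that near the barrier at ωB97M-V/def2-TZVP. For this step the sum is 20.6 kcal/mol and the barrier at ωB97M-V/def2-TZVP 20.6 kcal/mol: 0.0 kcal/mol apart, within the allowance; without the median added the miss is 2.7 kcal/mol; this step is one of the 131 steps counted.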